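`c1ccc(O[C:1](/[CH:6]=[CH:2]\[CH:4]=[CH2:9])=[CH2:7])cc1>>c1ccc(O[C:1]2=[CH:6][CH:2]=[CH:4][CH2:9][CH2:7]2)cc1`

`Brc1ccc([C:1](/[CH:6]=[CH:2]\[CH:4]=[CH2:9])=[CH2:7])cc1>>Brc1ccc([C:1]2=[CH:6][CH:2]=[CH:4][CH2:9][CH2:7]2)cc1`

Taken from left to right as drawn, the one reaction is a 6 pi electrocyclic ring closure and so is the other.

The single change between the two structures is the group on C1: the phenoxy member carries a phenoxy group there, joined through its oxygen, and the 4-bromophenyl member carries a 4-bromophenyl group, joined through a ring carbon with the bromine at the opposite corner of that benzene ring. On the left-hand side of each member stands an open chain of six carbons, running C7, C1, C6, C2, C4, C9, with methylene ends at C7 and C9 and double bonds at C1-C7, C2-C6 and C9-C4. On the right-hand side of each stands a six-membered carbon ring bearing the group, with two double bonds in it. The one bond that the right-hand side has and the left-hand side has not is C9-C7, a new bond that closes the ring. No bond between two atoms is gone; C1-C7, C2-C6 and C9-C4 each drop to a single bond, and C6-C1 and C4-C2 each rise to a double bond. The changed group sits on C1 on both sides: on the left-hand side C1 is a chain atom carrying the double bond to C7, and on the right-hand side it is a ring atom carrying the double bond to C6, with C7 as its other ring neighbour.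

The structures of reactants and products were optimised once, at B3LYP-D3(BJ)/def2-SVP, and both levels use them; only the level changes; the reaction energies stay electronic and in the gas phase; reaction energies are ranked with their signs, the more negative being the lower, and not ranked at 1.0 kcal/mol or less apart; either member's reaction energy is a difference between the reactant and the product, each at its lowest located minimum: right-hand side less left-hand side.

For the reaction energy at B3LYP/def2-SVP the calculation returns -17.8 kcal/mol for the phenoxy member and -21.7 kcal/mol for the 4-bromophenyl member; the two differ by 3.9 kcal/mol, with the 4-bromophenyl member the lower.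

At B3LYP-D3(BJ)/def2-SVP, -19.0 kcal/mol is computed as the reaction energy of the phenoxy member, -21.6 kcal/mol as that of the 4-bromophenyl member; the 4-bromophenyl member's reaction energy is the lower of the two, by 2.6 kcal/mol.

Subtracting the phenoxy member's reaction energy from the 4-bromophenyl member's gives the energy of a formal exchange: the 4-bromophenyl member's reaction forwards, the phenoxy member's backwards.

On going from B3LYP/def2-SVP to B3LYP-D3(BJ)/def2-SVP the reaction energy of the phenoxy member shifts by -1.2 kcal/mol, the one of the 4-bromophenyl member by +0.1 kcal/mol; the difference between the two changes by 1.3 kcal/mol, from -3.9 kcal/mol to -2.6 kcal/mol.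

Within the class (108 counted pairs from 88 reactions), by size, reaction energies shift by 1.0 kcal/mol in the median and differences change by 0.4 kcal/mol; eight in ten differences change by no more than 1.0 kcal/mol; for the 78 pairs that can be ranked at B3LYP/def2-SVP, the ranking at B3LYP-D3(BJ)/def2-SVP is the same in 75, reversed in none and too close to call in 3; this pair was itself counted.

For one more pair from the class, estimate the difference at B3LYP-D3(BJ)/def2-SVP by the one at B3LYP/def2-SVP; eight times out of ten the two lie within 1.0 kcal/mol; the lower member stays the lower in 75 of 78 pairs that can be ranked; one reaction energy alone shifts by 1.0 kcal/mol in the median, at least double the 0.4 kcal/mol of a difference; the accuracy of either level is not what these counts test.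

Carried over unchanged, this pair's difference would be off by 1.3 kcal/mol, outside the 1.0 kcal/mol allowed; the 4-bromophenyl member stays the lower member, at B3LYP/def2-SVP and at B3LYP-D3(BJ)/def2-SVP.

How often such an estimate holds was counted on some computed cases of the class; for further cases it may hold less often.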